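Let us start with what stands on the board. The diene `[CH2:5]=[CH:7][C:8](=[CH2:3])Br` carries a bromine on C8, one of its two inner carbons. C8 is doubly bonded to the methylene end C3 and singly bonded to C7, and C7 is doubly bonded to the other methylene end, C5. The partner is `C[CH:4]=[O:9]`, where the carbonyl carbon C4 bears a methyl group and a hydrogen and is doubly bonded to O9.

Now we draw the product, `C[C@H:4]1[CH2:3][C:8](Br)=[CH:7][CH2:5][O:9]1`, and read the changes off it. C3-C4 forms and C5-O9 forms, so a ring closes that holds five carbons and one oxygen. C3-C8 drops to a single bond, C7-C5 drops to a single bond, and C4-O9 drops to a single bond. C8-C7 rises to a double bond, and the bromine stays on C8, now on the ring's only double bond. The methyl group ends up on C4, next to the ring oxygen, and C4 becomes a stereocentre.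

At the saddle point the reacting atoms form a ring of six atoms, and the approach is endo. The saddle point and the minima on both sides of it are optimised at B3LYP-D3(BJ)/def2-SVP in the gas phase. The other levels we have are single points on those geometries.

So what do we want to know? How high is the barrier of this step? And what does the number do when we keep the geometries and change only the level? Before any energy goes on the board, we fix our convention: what follows is electronic energy at B3LYP-D3(BJ)/def2-SVP in the gas phase wherever nothing else is named, with each barrier counted from the separated molecules.

We take the shifts before the barriers, beginning with the other double-zeta basis set. For this saddle point, going from B3LYP-D3(BJ)/def2-SVP to B3LYP-D3(BJ)/6-31G(d)//B3LYP-D3(BJ)/def2-SVP, in electronic energy in the gas phase, moves the barrier, counted from the separated molecules, by 0.9 kcal/mol, which counts as about the same. Then comes the triple-zeta basis set, where going from B3LYP-D3(BJ)/def2-SVP to B3LYP-D3(BJ)/def2-TZVP//B3LYP-D3(BJ)/def2-SVP, in electronic energy in the gas phase, raises the barrier, counted from the separated molecules, by 3.6 kcal/mol.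

Now the barriers themselves, in the same order of levels. At the geometry's own level we write down a barrier of 20.0 kcal/mol in electronic energy above the separated molecules at B3LYP-D3(BJ)/def2-SVP in the gas phase. The next single point yields a barrier of 19.1 kcal/mol in electronic energy above the separated molecules at B3LYP-D3(BJ)/6-31G(d)//B3LYP-D3(BJ)/def2-SVP in the gas phase. For the remaining one the computed value is a barrier of 23.6 kcal/mol in electronic energy above the separated molecules at B3LYP-D3(BJ)/def2-TZVP//B3LYP-D3(BJ)/def2-SVP in the gas phase.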